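On seeing the structures, the forecaster thought of a single pericyclic motion around a ring of six atoms. The reactant is `COC(=O)O[C:8]([CH2:9][O:7][CH:3]=[CH2:6])=[CH2:2]` and the product is `COC(=O)O[C:8](=[CH2:9])[CH2:2][CH2:6][CH:3]=[O:7]`. As drawn, O7 links the vinyl piece, C3 and C6, to the allyl piece, C9, C8 and C2. C8 carries the oxygen of the methyl carbonate group. On the way to the product O7-C9 breaks and C6-C2 forms. C3-O7 rises to a double bond, C9-C8 rises to a double bond, C6-C3 drops to a single bond, and C8-C2 drops to a single bond. The product therefore has an aldehyde at one end and keeps the carbonate on an alkene carbon.

What would the carbonate oxygen on C8 do? The forecaster reasoned, mistakenly, that an oxygen at the middle carbon of the allyl piece would steady positive charge growing there as the carbon-oxygen bond loosens; in an allyl unit such charge grows on the end carbons, here C9 and C2. It reasoned that the new alkene would also profit from bearing oxygen. On that reasoning, both effects should bring the barrier somewhat below that of an ether lacking the substituent. The forecaster judged that an acyl-type oxygen would give less than an alkoxy group would.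

What would that mean for the geometry? The forecaster expected the breaking and the forming bond both to be stretched beyond their lengths in the unsubstituted case. It expected a saddle point balanced between bond breaking and bond making, which it would call central.

How far apart are the reacting atoms at the saddle point? The optimised structure is a chair in which the reacting atoms form a ring of six. For the new carbon-carbon bond it has a C6-C2 distance of 2.31 Å at the transition state, against a C6-C2 distance of 1.54 Å at the product end of the path. The blind forecast of 2.35 Å for C6-C2 at the transition state came out 0.04 Å too long, which counts as a hit.

The breaking bond is next. It starts with an O7-C9 distance of 1.42 Å at the reactant end of the path, and at the saddle the calculation finds an O7-C9 distance of 1.90 Å at the transition state. On this length, the forecast of 1.95 Å for O7-C9 came out 0.05 Å too long, which counts as a hit.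

How far have the bonds changed by then? A word on the scheme comes beforehand: the charges are IAO charges and the bond orders are of Wiberg's kind, in the IAO basis, at B3LYP-D3(BJ)/def2-SVP. In these terms C6-C2 stands at 33% of its change in bond order at the transition state, and O7-C9 stands at 52% of its change in bond order. Over the pair, on average the two forming and breaking bonds stand at 42% of their change in bond order. Where the saddle point lies: the blind forecast that the transition state would be central holds: the saddle point is central.

How high is the climb? By convention, energies are given in electronic energy at ωB97X-D/def2-TZVP//B3LYP-D3(BJ)/def2-SVP in the gas phase, unless something else is named, and a barrier is counted from the reactant at its lowest located minimum. The chair saddle point stands for a 34.7 kcal/mol barrier in electronic energy above the reactant at its lowest located minimum at ωB97X-D/def2-TZVP//B3LYP-D3(BJ)/def2-SVP in the gas phase. As to that height, the blind forecast of 26.0 kcal/mol for the barrier in electronic energy above the reactant at its lowest located minimum at ωB97X-D/def2-TZVP//B3LYP-D3(BJ)/def2-SVP in the gas phase came out 8.7 kcal/mol too low.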